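The question: what does the transition state of the step `CC(=O)[CH:4]=[N+:3]=[N-:6].CCO[CH:7]=[C:2](C)C>>CCO[C@@H:7]1[N:6]=[N:3][C@H:4](C(C)=O)[C:2]1(C)C` look like, and how high is its barrier?

The forecaster could see the structures and the bonds that change, and it could see no number of the calculation. As drawn, from left to right, this step is a 1,3-dipolar cycloaddition of a diazo compound to an alkene. Partner A is `CC(=O)[CH:4]=[N+:3]=[N-:6]`, which bears N3, C4 and N6, and partner B is `CCO[CH:7]=[C:2](C)C`, which bears C2 and C7. In partner A, C4 bears the acetyl group and is bonded to N3, and N3 stands between C4 and N6, with the formal positive charge on N3 and the formal negative charge on N6. In partner B, C7 bears the ethoxy group and C2 bears the two methyl groups. Two bonds form, C4-C2 and N6-C7, and they close a five-membered ring of C4, N3, N6, C7 and C2. C4-N3 drops to a single bond, and C2-C7 drops to a single bond. In the product the two nitrogens are joined by a double bond inside the ring, C4 still carries the acetyl group and C7 still carries the ethoxy group.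

From the structures one would expect the ethoxy oxygen to push electron density onto C2 and make that carbon the nucleophilic end of partner B. The forecaster judged partner A to be the electron-poor partner because its acetyl group would withdraw density from C4. It reasoned that electrons would flow from C2 toward C4, so C4-C2 should be the more advanced bond. It reasoned that N6-C7 would trail because the oxygen at C7 would support developing cationic character. The two methyl groups on C2 should lengthen C4-C2 somewhat and add to the barrier. The forecaster argued that C4-C2 would still be the shorter forming bond because the polarization would be the stronger influence. The forecaster expected the two partners to react readily. It concluded that both forming bonds would still be long and the transition state early.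

How long are the forming bonds at the saddle point? The optimised structure has a C4-C2 distance of 2.24 Å at the transition state. The forecast of 2.25 Å for C4-C2 turned out 0.01 Å too long, which counts as a hit. At the nitrogen end of the ring, the same structure has an N6-C7 distance of 2.20 Å. The forecast of 2.75 Å for N6-C7 turned out 0.55 Å too long. At the other end of the path stand a C4-C2 distance of 1.56 Å at the product end of the path and an N6-C7 distance of 1.50 Å.

Bond orders are Wiberg bond orders in the IAO basis and charges are IAO charges, at B3LYP-D3(BJ)/def2-SVP. How far have the forming bonds come at the saddle point? The two new contacts carry a C4-C2 bond order of 0.35 at the transition state and an N6-C7 bond order of 0.34. The bonds already present in the partners stand at a C4-N3 bond order of 1.22, a C2-C7 bond order of 1.42 and an N3-N6 bond order of 2.22. On average the two forming bonds stand at 37% of their change in bond order. At the transition state, C4-C2 and N6-C7 are about equally far along. The path has a single stage. The blind forecast that the transition state would be early holds: the transition state is early.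

Which pair of frontier orbitals lies closer? Here the gap from the HOMO of partner A to the LUMO of partner B at B3LYP-D3(BJ)/def2-SVP, 7.8 eV, is larger than the gap from the HOMO of partner B to the LUMO of partner A at B3LYP-D3(BJ)/def2-SVP, 3.5 eV. Charge moves between the partners in the same direction: partner B has given up 0.08 e of charge at the transition state, and partner A has taken up 0.08 e of charge at the transition state.

The height of the step remains. Energies are given in electronic energy at ωB97M-V/def2-TZVP//B3LYP-D3(BJ)/def2-SVP in the gas phase and a barrier is counted from the complex of the two partners, unless something else is named. Bending the two molecules into their saddle-point shapes has a price: the electronic distortion energy of partner B at B3LYP-D3(BJ)/def2-SVP in the gas phase, 13.4 kcal/mol, is smaller than that of partner A, 27.2 kcal/mol. Against that price the saddle point holds an electronic interaction energy of -23.6 kcal/mol between the two distorted partners at the transition state at B3LYP-D3(BJ)/def2-SVP in the gas phase. Across the whole path the calculation gives a -22.5 kcal/mol reaction energy in electronic energy between the minima at the two ends of the path at ωB97M-V/def2-TZVP//B3LYP-D3(BJ)/def2-SVP in the gas phase. For the climb itself, keeping the structures of the saddle point and of the minima on both sides as B3LYP-D3(BJ)/def2-SVP gave them, the barrier in electronic energy above the complex of the two partners in the gas phase is 27.2 kcal/mol at B3LYP-D3(BJ)/def2-SVP, 29.4 kcal/mol at M06-2X/6-311+G(d,p), 29.2 kcal/mol at M06-2X/6-31G(d), 32.0 kcal/mol at ωB97X-D/def2-TZVP and 29.7 kcal/mol at ωB97M-V/def2-TZVP. The blind forecast of 15.0 kcal/mol for the barrier in electronic energy above the complex of the two partners at ωB97M-V/def2-TZVP//B3LYP-D3(BJ)/def2-SVP in the gas phase turned out 14.7 kcal/mol too low.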